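`FC[C:6]#[CH:8].C[BH:4]C`

The bonds at issue are C6-B4, C8-H4 and B4-H4, in the reaction as drawn: `FC[C:6]#[CH:8].C[BH:4]C>>C[B:4](C)[C:6](CF)=[CH2:8]`. As drawn, from left to right, this step is a hydroboration of an alkyne by a free monomeric borane, boron and hydrogen adding to one side over four centres. On the left stand two molecules. One is a terminal alkyne, its triple bond running between C6 and C8, with a fluoromethyl group on C6 and one hydrogen on C8. The other is dimethylborane, in which B4 carries two methyl groups and H4. On the right stands one molecule, an alkene with a dimethylboryl group and the fluoromethyl group on C6. C6-B4 is a new bond, joining the internal alkyne carbon to boron. C8-H4 is a new bond as well, and it places H4 on the terminal carbon, which now carries two hydrogens. B4-H4 is gone. C6-C8, drawn as a triple bond on the left, is drawn as a double bond on the right. Both reaction energies are taken between the separate, relaxed molecules of the two sides, the reactant side's energy being taken off the product side's; everything here is at B3LYP-D3(BJ)/def2-SVP in the gas phase, the geometries and harmonic frequencies too; throughout this class two molecules become one. This step's reaction energy is -56.7 kcal/mol in electronic energy and -52.1 kcal/mol with zero-point energy: a correction of +4.6 kcal/mol. Zero-point energy is what vibrations hold even at absolute zero; two molecules end as one, so free motion has turned into further vibrations, and the product side holds more zero-point energy. Over 22,029 computed steps of every class in which two molecules become one (up to 28 non-hydrogen atoms), +4.5 kcal/mol is the median correction, and from +3.4 kcal/mol to +5.6 kcal/mol lie four in five; without a class to go by, the estimate is the electronic reaction energy plus 4.5 kcal/mol, give or take 1.1 kcal/mol. That margin comes from the classes counted, most of them cycloadditions, and holds less often outside them. Narrowed to this class (104 counted steps) the median correction is +4.4 kcal/mol and four in five fall between +3.8 kcal/mol and +4.6 kcal/mol; the step told here stands at the upper end of that range. The class's rule gives a further step's reaction energy with zero-point energy as its electronic reaction energy plus 4.4 kcal/mol, give or take 0.6 kcal/mol, as far as that range reaches from the median; it is the correction's spread that the margin measures: how accurate the reaction energy is at this level is another matter. For this step the coarser estimate is -52.2 kcal/mol, the computed value -52.1 kcal/mol: 0.1 kcal/mol away, inside the coarser rule's margin of 1.1 kcal/mol. The class's rule on this step: -56.7 kcal/mol plus 4.4 kcal/mol gives -52.3 kcal/mol, 0.2 kcal/mol from the computed -52.1 kcal/mol, inside the class's margin of 0.6 kcal/mol; here the coarser rule comes nearer.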